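What sits on the reacting atoms? The step as drawn is `CO[C:3]1=[CH:1][CH:2]=[CH:5]CC1.N#C[C:7]#[C:9]C#N>>CO[C@:3]12CC[C@H:5]([CH:2]=[CH:1]1)[C:9](C#N)=[C:7]2C#N`. C3 carries a methoxy group and is bonded to a ring methylene. C5, at the other end of the two ring double bonds, carries a hydrogen and is bonded to the second ring methylene. C7 and C9, joined by a triple bond, each carry a cyano group.

As drawn, from left to right, this step is a Diels-Alder reaction with an alkyne as the dienophile.

What has to change? Two bonds form, C3-C7 and C5-C9. C3-C1 drops to a single bond, C2-C5 drops to a single bond, C7-C9 drops to a double bond, and C1-C2 rises to a double bond. At the saddle point the reacting atoms form a ring of six atoms. That saddle point and the minima on both sides were optimised at B3LYP-D3(BJ)/def2-SVP, and each of the other levels named here is a single point on those geometries.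

Two questions stay open: how high is the barrier, and how far does the number differ from level to level? Energies are given in electronic energy at B3LYP-D3(BJ)/def2-SVP in the gas phase and a barrier is counted from the separated molecules, unless something else is named. The calculation gives the step a barrier of 4.6 kcal/mol in electronic energy above the separated molecules at B3LYP-D3(BJ)/def2-SVP in the gas phase. The step closes with a -47.9 kcal/mol reaction energy in electronic energy between the separate, relaxed molecules of the two sides at B3LYP-D3(BJ)/def2-SVP in the gas phase.

What does B3LYP/def2-SVP give, on the basis set of the optimisation? The step comes out with a barrier of 15.6 kcal/mol in electronic energy above the separated molecules at B3LYP/def2-SVP//B3LYP-D3(BJ)/def2-SVP in the gas phase. Its balance between the two sides is a -36.9 kcal/mol reaction energy in electronic energy between the separate, relaxed molecules of the two sides at B3LYP/def2-SVP//B3LYP-D3(BJ)/def2-SVP in the gas phase. In electronic energy in the gas phase, the change from B3LYP-D3(BJ)/def2-SVP to B3LYP/def2-SVP//B3LYP-D3(BJ)/def2-SVP raises the barrier, counted from the separated molecules, by 11.0 kcal/mol.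

Now another basis set: what belongs to B3LYP-D3(BJ)/6-31G(d)? The saddle point here carries a barrier of 3.2 kcal/mol in electronic energy above the separated molecules at B3LYP-D3(BJ)/6-31G(d)//B3LYP-D3(BJ)/def2-SVP in the gas phase. For the whole step there stands a -49.3 kcal/mol reaction energy in electronic energy between the separate, relaxed molecules of the two sides at B3LYP-D3(BJ)/6-31G(d)//B3LYP-D3(BJ)/def2-SVP in the gas phase. In electronic energy in the gas phase, the change from B3LYP-D3(BJ)/def2-SVP to B3LYP-D3(BJ)/6-31G(d)//B3LYP-D3(BJ)/def2-SVP lowers the barrier, counted from the separated molecules, by 1.4 kcal/mol.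

And with another functional on that basis set, M06-2X/6-31G(d)? The step shows a barrier of 7.8 kcal/mol in electronic energy above the separated molecules at M06-2X/6-31G(d)//B3LYP-D3(BJ)/def2-SVP in the gas phase. Its two sides are set apart by a -54.1 kcal/mol reaction energy in electronic energy between the separate, relaxed molecules of the two sides at M06-2X/6-31G(d)//B3LYP-D3(BJ)/def2-SVP in the gas phase. In electronic energy in the gas phase, the change from B3LYP-D3(BJ)/def2-SVP to M06-2X/6-31G(d)//B3LYP-D3(BJ)/def2-SVP raises the barrier, counted from the separated molecules, by 3.2 kcal/mol.

The last two levels share a basis set of their own. What does PBE0-D3(BJ)/def2-TZVP give? The step has a barrier of 4.5 kcal/mol in electronic energy above the separated molecules at PBE0-D3(BJ)/def2-TZVP//B3LYP-D3(BJ)/def2-SVP in the gas phase. It closes with a -54.2 kcal/mol reaction energy in electronic energy between the separate, relaxed molecules of the two sides at PBE0-D3(BJ)/def2-TZVP//B3LYP-D3(BJ)/def2-SVP in the gas phase. In electronic energy in the gas phase, the change from B3LYP-D3(BJ)/def2-SVP to PBE0-D3(BJ)/def2-TZVP//B3LYP-D3(BJ)/def2-SVP moves the barrier, counted from the separated molecules, by 0.1 kcal/mol: the two values count as about the same.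

What remains is ωB97M-V/def2-TZVP. The saddle point now carries a barrier of 10.6 kcal/mol in electronic energy above the separated molecules at ωB97M-V/def2-TZVP//B3LYP-D3(BJ)/def2-SVP in the gas phase. The whole step comes to a -53.8 kcal/mol reaction energy in electronic energy between the separate, relaxed molecules of the two sides at ωB97M-V/def2-TZVP//B3LYP-D3(BJ)/def2-SVP in the gas phase. In electronic energy in the gas phase, the change from B3LYP-D3(BJ)/def2-SVP to ωB97M-V/def2-TZVP//B3LYP-D3(BJ)/def2-SVP raises the barrier, counted from the separated molecules, by 6.0 kcal/mol.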